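`Fc1c(F)c(F)c(-c2cc[n:7]cc2)c(F)c1F.[CH2:3]1[O:9][O:8]1`

Bonds to make and break, for later me: N7-O9 has to form, O9-O8 and O9-C3 have to break, in `Fc1c(F)c(F)c(-c2cc[n:7]cc2)c(F)c1F.[CH2:3]1[O:9][O:8]1>>Fc1c(F)c(F)c(-c2cc[n+:7]([O-:9])cc2)c(F)c1F.[CH2:3]=[O:8]`. As drawn, from left to right, this step is an oxidation of a pyridine at nitrogen to its N-oxide by a dioxirane.

The pyridine `Fc1c(F)c(F)c(-c2cc[n:7]cc2)c(F)c1F` is a six-membered ring with one nitrogen, N7. As drawn, N7 has two ring carbons as neighbours, carries no substituent and has no formal charge. The ring position para to N7 bears a pentafluorophenyl group: a benzene ring with fluorine on each of its five free carbons, joined to the pyridine by a carbon-carbon single bond. The dioxirane `[CH2:3]1[O:9][O:8]1` is a three-membered ring of C3, O8 and O9, and C3 bears two hydrogens. O9 sits in that ring with two single bonds, one to O8 and one to C3, and it is the atom that changes partner. O9-O8 is the oxygen-oxygen bond of the ring and O9-C3 is one of its two carbon-oxygen bonds. Both break in this step, the three-membered ring opens, and N7-O9 forms in the same step. The other carbon-oxygen bond of the ring, O8-C3, rises to a double bond. What is new in `[O-:9][n+:7]1ccc(-c2c(F)c(F)c(F)c(F)c2F)cc1` is the N7-O9 bond: N7 now bears O9 and a formal plus charge, and O9 bears a formal minus charge. The second product, `[CH2:3]=[O:8]`, is formaldehyde, with C3 now bearing its two hydrogens and a double bond to O8.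

Measured from the separated molecules, the two barriers share one level, B3LYP-D3(BJ)/def2-SVP, which also gave geometries and harmonic frequencies; each gas counts as ideal, 1 atm, 298.15 K; in this class two molecules meet at the saddle point. From electronic to Gibbs free energy a barrier adds three changes: zero-point energy, thermal enthalpy, and entropy times minus the temperature. A correction of +9.9 kcal/mol leads from this step's barrier of 11.3 kcal/mol in electronic energy to 21.2 kcal/mol in free energy. Two molecules become one unit at the saddle point, so free motion turns into vibration: the entropy term alone comes to +10.0 kcal/mol. In the 33 steps counted for this class the median correction is +11.9 kcal/mol, four in five from +9.9 kcal/mol to +12.5 kcal/mol; this step's correction lies at the lower end of that range. A margin of 2.0 kcal/mol around the electronic barrier plus 11.9 kcal/mol took in at least four in five of these steps: keep it for a further step. For this step the sum is 23.2 kcal/mol, the computed barrier 21.2 kcal/mol: a gap of 2.0 kcal/mol, inside the margin.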